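Which atoms join when this pyrone meets this alkene, and what sits on them?

Start with the groups on the reacting atoms in the drawing: `O=c1o[cH:7][cH:6][cH:3][cH:5]1.C/[CH:8]=[CH:4]/C(F)(F)F>>C[C@@H:8]1[C@@H:7]2OC(=O)[C@@H:5]([CH:3]=[CH:6]2)[C@H:4]1C(F)(F)F`.

As drawn, from left to right, this step is a Diels-Alder reaction of a 2-pyrone with an alkene.

The pyrone `O=c1[cH:5][cH:3][cH:6][cH:7]o1` is a six-membered ring of one oxygen and five carbons, and the four carbons C7, C6, C3 and C5 each carry one hydrogen. C7 is bonded to the ring oxygen, and C5 is bonded to the carbonyl carbon. In the alkene `C/[CH:8]=[CH:4]/C(F)(F)F`, C8 bears a methyl group and C4 bears the trifluoromethyl group, each beside one hydrogen, and the two groups stand trans across the double bond as drawn.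

Two bonds form: C5-C4 joins the carbon beside the carbonyl to the carbon with the trifluoromethyl group, and C7-C8 joins the carbon beside the ring oxygen to the carbon with the methyl group. No link between atoms is gone. C4-C8 drops to a single bond, as do C5-C3 and C6-C7, and C3-C6 rises to a double bond. The product `C[C@H:8]1[C@H:4](C(F)(F)F)[C@@H:5]2[CH:3]=[CH:6][C@H:7]1OC2=O` is a bicyclic lactone with C5 and C7 as bridgeheads, linked by three bridges: the ring oxygen with the carbonyl carbon, C3 with C6, and C4 with C8. C4, C5, C7 and C8 are each drawn there as stereocentres.

Only the level of the energy changes: the geometries are those of B3LYP-D3(BJ)/def2-SVP; the energies are electronic, in the gas phase; reaction energies are differences between the separate, relaxed molecules of the two sides.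

The reaction energy of this step is -27.2 kcal/mol at B3LYP-D3(BJ)/def2-SVP, -18.7 kcal/mol at B3LYP-D3(BJ)/def2-TZVP, a shift of +8.5 kcal/mol.

Over 317 counted steps of this class, the shift has a median of +7.0 kcal/mol, eight of ten from +6.2 kcal/mol to +8.4 kcal/mol; among those counted, this step lies over that span.

With a further step of this class in hand, the reaction energy at B3LYP-D3(BJ)/def2-TZVP is estimated as the one at B3LYP-D3(BJ)/def2-SVP plus 7.0 kcal/mol; the margin is 1.4 kcal/mol, as far as that span reaches from the median; what the margin covers is the shift's spread among the counted steps, not the error of either level.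

On this step: -27.2 kcal/mol plus 7.0 kcal/mol gives -20.2 kcal/mol, against -18.7 kcal/mol at B3LYP-D3(BJ)/def2-TZVP; the difference, 1.5 kcal/mol, is outside the margin. This step's reaction energy is better taken from ωB97M-V/def2-TZVP, which on the same geometries gives -31.1 kcal/mol.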